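In `C[N+:6]([CH-:8][C:1](C1CCCC1)=[CH2:3])=[CH2:2]>>C[N:6]1[CH:8]=[C:1](C2CCCC2)[CH2:3][CH2:2]1`, C1 bears a cyclopentyl group and N6 bears a methyl group. The step drawn here, read from left to right, is a 1,5-electrocyclisation of a C-vinyl azomethine ylide. In the reactant, N6 carries the formal positive charge and has three carbon neighbours: the methyl carbon, C2 through a double bond and C8 through a single bond. C8 carries the formal negative charge and one hydrogen, and it links N6 to C1. C1 has no hydrogen; its neighbours are C8, the cyclopentyl ring and, through a double bond, C3. C2 and C3 are the two ends of the open chain, and each is a methylene carbon with two hydrogens and no other substituent. The chain runs C2, N6, C8, C1, C3, and the cyclopentyl ring is the only ring in the reactant as drawn.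

C2-C3 forms and links the two methylene ends. N6-C2 drops to a single bond. C1-C3 drops to a single bond. C8-C1 rises to a double bond. No bond to hydrogen changes and no atom leaves, which makes reactant and product isomers. The product is neutral, with no formal charge on N6 or C8. Its new ring has five members, N6 and four carbons. C8 now bears one hydrogen and a double bond to C1, C1 keeps the cyclopentyl group, and N6 keeps the methyl group. On geometries from B3LYP-D3(BJ)/def2-SVP throughout: electronic energies in the gas phase, with barriers from the reactant at its lowest located minimum. Between B3LYP-D3(BJ)/def2-SVP and B3LYP-D3(BJ)/def2-TZVP this step's barrier moves by +1.0 kcal/mol: from 9.7 kcal/mol to 10.7 kcal/mol. Of its class 93 steps are computed alike: for them that move has a median of +0.5 kcal/mol, and eight of ten lie between +0.3 kcal/mol and +1.0 kcal/mol: this step lies at the upper edge of that span. Between B3LYP-D3(BJ)/def2-SVP and B3LYP-D3(BJ)/def2-TZVP the class's median move is small, +0.5 kcal/mol: on a next step of this class computed alike it is the allowance that counts: 0.5 kcal/mol around the barrier at B3LYP-D3(BJ)/def2-SVP with the median added, as in eight of ten or more of these steps. For this step the sum is 10.2 kcal/mol and the barrier at B3LYP-D3(BJ)/def2-TZVP 10.7 kcal/mol: 0.5 kcal/mol apart, within the allowance; without the median added the miss is 1.0 kcal/mol; this step is itself among the 93 steps counted.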